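The trifluoromethoxy member is `O=[C:7]([N:1]=[N+:9]=[N-:6])[c:4]1ccc(OC(F)(F)F)cc1>>[N:6]#[N:9].O=[C:7]=[N:1][c:4]1ccc(OC(F)(F)F)cc1`, and the trifluoroacetyl member is `O=C(c1cc[c:4]([C:7](=O)[N:1]=[N+:9]=[N-:6])cc1)C(F)(F)F>>[N:6]#[N:9].O=C(c1cc[c:4]([N:1]=[C:7]=O)cc1)C(F)(F)F`. One class holds both reactions shown: taken from left to right as drawn, either one is a Curtius rearrangement.

One group separates the two structures: the trifluoromethoxy member carries a trifluoromethoxy group at the ring position where the trifluoroacetyl member carries a trifluoroacetyl group. The left-hand side of each reaction is a single molecule, an acyl azide. Its ring carbon C4 is bonded to the carbonyl carbon C7, and C7 bears the oxygen and the chain of three nitrogens, N1, N9 and N6, with N1 attached to C7. The right-hand side holds two molecules: a nitrogen molecule made of N6 and N9, and an aryl isocyanate in which C4 is bonded to N1, and N1 to C7. In both reactions, the right-hand side has the new bond C4-N1, while C4-C7 and N1-N9 are gone. C7-N1, drawn single on the left, rises to a double bond. N9-N6, drawn double on the left, is drawn triple on the right. On both sides, the changed group stands on the ring carbon para to C4, bound through its oxygen in the one member and through its carbonyl carbon in the other. It therefore lies on none of the atoms whose bonds change and next to none of them, three ring bonds away from C4, which bears C7 on the left and N1 on the right.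

The level B3LYP-D3(BJ)/def2-SVP and the gas phase are common to the four reaction energies; right-hand side less left-hand side, taken between the separate, relaxed molecules of the two sides: that is either member's reaction energy; reaction energies are ranked with their signs, the more negative being the lower, and not ranked at 1.0 kcal/mol or less apart; structures are not part of the comparison: reactants and products are those of B3LYP-D3(BJ)/def2-SVP, and so are the harmonic frequencies; the zero-point-corrected energy of a molecule is its electronic energy together with what its harmonic vibrations hold at absolute zero. In electronic energy the reaction energy of the trifluoromethoxy member is -43.5 kcal/mol and that of the trifluoroacetyl member -46.0 kcal/mol, so that the trifluoroacetyl member lies 2.5 kcal/mol lower. The trifluoromethoxy member has a reaction energy of -46.3 kcal/mol in the zero-point-corrected energy, the trifluoroacetyl member one of -48.7 kcal/mol; the difference comes to 2.4 kcal/mol, and the lower value belongs to the trifluoroacetyl member. Run the trifluoroacetyl member's reaction forwards and the trifluoromethoxy member's backwards, on paper: the energy of that exchange is the trifluoroacetyl member's reaction energy less the trifluoromethoxy member's. Between electronic energy and the zero-point-corrected energy the shifts in reaction energy are -2.8 kcal/mol for the trifluoromethoxy member, -2.7 kcal/mol for the trifluoroacetyl member; the difference between the two changes by 0.1 kcal/mol, from -2.5 kcal/mol to -2.4 kcal/mol. From 203 reactions of this class 297 pairs were formed and counted: 0.1 kcal/mol is the median size of a difference's change, 2.6 kcal/mol that of a reaction energy's shift; in eight pairs out of ten the change is 0.2 kcal/mol or less; a lower member is named in electronic energy in 148 pairs; in the zero-point-corrected energy that member stays lower in 138, gives way in none, and the call is too close in 10; this pair is part of that count. In the case of one more pair from this class, the difference in electronic energy serves as the estimate in the zero-point-corrected energy, to within 0.2 kcal/mol eight times out of ten; the ranking is kept in 138 of 148 ranked pairs; single reaction energies are shifted at least twice as much, 2.6 kcal/mol against 0.1 kcal/mol in the median; whether the harmonic treatment is right in itself, these counts do not say. This pair's own difference changes by 0.1 kcal/mol between the two settings, within the rule's 0.2 kcal/mol; the ranking is the same both times: the trifluoroacetyl member lies lower in electronic energy and in the zero-point-corrected energy.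

How often such an estimate holds was counted on some computed cases of the class; for further cases it may hold less often.

On the same geometries the more reliable ωB97M-V/def2-TZVP gives electronic reaction energies of -52.6 kcal/mol for the trifluoromethoxy member and -54.7 kcal/mol for the trifluoroacetyl member.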